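I start from what is drawn. The ketone `[CH2:6]=[CH:2][C:9](=[O:1])C1CC1` carries a cyclopropyl group on the carbonyl carbon C9. C9 is double-bonded to O1 and joined to C2, and C2 is double-bonded to the methylene end C6. The partner `[CH:5]1=[CH:8]C1` is a ring of three carbons with its double bond between C8 and C5. In the product `[CH:2]1=[C:9](C2CC2)[O:1][C@@H:5]2C[C@@H:8]2[CH2:6]1` two bonds are new. C6-C8 forms and O1-C5 forms. C2-C9 rises to a double bond, while C6-C2, C9-O1 and C8-C5 each drop to a single bond. The reacting atoms make a ring of six at the transition state, and its shape is endo.

How high is the climb? The forecaster reasoned that the double bond in the small ring lies high in energy. It reasoned that part of the usual cost of reorganising bonds would therefore be paid in advance. The cyclopropyl group on C9 was expected to matter only slightly. For the reaction energy, the forecaster argued that trading two pi bonds for two sigma bonds should pay, and that taking the double bond out of the small ring should pay again.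

I fix my convention: the level is ωB97M-V/def2-TZVP//B3LYP-D3(BJ)/def2-SVP in the gas phase and the energies are given in electronic energy, unless something else is named; a barrier is counted from the separated molecules. The saddle point then stands as an 11.8 kcal/mol barrier in electronic energy above the separated molecules at ωB97M-V/def2-TZVP//B3LYP-D3(BJ)/def2-SVP in the gas phase. On the height, the blind forecast of 16.0 kcal/mol for the barrier in electronic energy above the separated molecules at ωB97M-V/def2-TZVP//B3LYP-D3(BJ)/def2-SVP in the gas phase was 4.2 kcal/mol too high. The blind forecast of -42.0 kcal/mol for the reaction energy in electronic energy between the separate, relaxed molecules of the two sides at ωB97M-V/def2-TZVP//B3LYP-D3(BJ)/def2-SVP in the gas phase was 10.6 kcal/mol too high.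

Now I change the kind of energy, one step at a time. With vibrations in their ground state, going from electronic energy to electronic energy with zero-point energy at B3LYP-D3(BJ)/def2-SVP in the gas phase raises the barrier, counted from the separated molecules, by 1.6 kcal/mol. Next, going from electronic energy to enthalpy at B3LYP-D3(BJ)/def2-SVP in the gas phase moves the barrier, counted from the separated molecules, by 0.5 kcal/mol, which counts as about the same. The free energy of activation is the free energy of the transition state minus that of the chosen starting point, thermal and entropic terms included. The harmonic treatment leads to a 26.0 kcal/mol barrier in free energy (harmonic, 1 atm) above the separated molecules at ωB97M-V/def2-TZVP//B3LYP-D3(BJ)/def2-SVP in the gas phase. Treating the low modes with care, I get a 26.0 kcal/mol barrier in free energy (low modes after Grimme, 1 atm) above the separated molecules at ωB97M-V/def2-TZVP//B3LYP-D3(BJ)/def2-SVP in the gas phase. Switching the standard state leaves a 24.1 kcal/mol barrier in free energy (low modes after Grimme, 1 M) above the separated molecules at ωB97M-V/def2-TZVP//B3LYP-D3(BJ)/def2-SVP in the gas phase.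

From where else can I count? The same saddle point is also a 15.5 kcal/mol barrier in electronic energy above the complex of the two partners at ωB97M-V/def2-TZVP//B3LYP-D3(BJ)/def2-SVP in the gas phase.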